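Which groups sit on the reacting atoms? In `N#C[CH2:9][C:6](=[CH2:2])[NH2:7]>>N#C[CH2:9][CH2:2][C-:6]=[NH2+:7]`, C6 has three neighbours: the amino group at N7, the methylene end C2 through a double bond, and the methylene carbon C9. C9 stands next to C6 and carries the cyano group. This step starts from the neutral open chain `C=C(N)CC#N`.

The steps of its class are taken from two public data sets and computed anew: those in which the same pattern of bonds between the same elements forms, breaks and changes in order.

Which bonds change between the labelled atoms? C9-C6 breaks. C9-C2 forms. C9 thus exchanges C6 for C2 as its partner and keeps its cyano group. C6-C2 drops to a single bond, and C6-N7 rises to a double bond.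

Does any hydrogen change its atom? As drawn, none does. C9, C2 and N7 each bear two hydrogens on both sides of the arrow, and C6 bears none on either side.

Does the cyano group take part in the change? Its two atoms carry no reaction labels, and the group is drawn alike on both sides, with its triple bond intact and its carbon attached to C9.

What is new in the product `N#C[CH2:9][CH2:2][C-:6]=[NH2+:7]`? C2 now links C9 to C6, which gives an unbranched chain. C6 has just two neighbours, C2 and N7, and bears a formal negative charge. N7 bears a formal positive charge, and the two formal charges leave the molecule neutral overall.

Which atoms form a ring at the saddle point? C9, C2 and C6 form a ring of three atoms there. N7 stands outside that ring, on the C6-N7 bond, which changes as well.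

Barriers from the minimum at the reactant end of the path, in electronic energy, in the gas phase, on geometries optimised at B3LYP-D3(BJ)/def2-SVP. At B3LYP/def2-SVP this step's barrier is 80.5 kcal/mol, at B3LYP-D3(BJ)/def2-SVP 80.3 kcal/mol: a move by -0.2 kcal/mol. Eight of ten of the 116 steps of its class computed alike show a move between -0.6 kcal/mol and +0.3 kcal/mol, with a median of -0.1 kcal/mol: this step lies inside that span. A small median move, -0.1 kcal/mol: what counts on a next step of this class computed alike is the allowance, 0.5 kcal/mol around the barrier at B3LYP/def2-SVP with the median added: it held in eight of ten or more of these steps. For this step the sum is 80.4 kcal/mol and the barrier at B3LYP-D3(BJ)/def2-SVP 80.3 kcal/mol: 0.1 kcal/mol apart, within the allowance; taken as it is, the barrier at B3LYP/def2-SVP misses that at B3LYP-D3(BJ)/def2-SVP by 0.2 kcal/mol; this step is one of the 116 steps counted.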